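Bonds to make and break, read off `COC(=O)[C:9]#[C:5][CH2:3][O:8][CH:1]=[CH2:4]>>COC(=O)[C:9]([CH2:4][CH:1]=[O:8])=[C:5]=[CH2:3]`: C4-C9 forms and O8-C3 breaks. As drawn, from left to right, this step is a propargyl Claisen-type [3,3]-sigmatropic rearrangement to an allene.

Start with the reactant, an open chain with a methyl ester at one end and a vinyl group on oxygen at the other. C4 is a terminal methylene, double-bonded to C1. C1 carries one hydrogen and O8. O8 is an ether oxygen, joined to C1 on one side and to the methylene carbon C3 on the other. C3 is joined to C5, and C5 is triple-bonded to C9. C5 carries nothing beyond C3 and C9. C9 carries the methyl ester group through its carbonyl carbon, and that group stands outside the six reacting atoms.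

Four bonds change order as well, so keep them straight. C1-O8 rises to a double bond. C4-C1 drops to a single bond. C3-C5 rises to a double bond. C5-C9 drops from a triple to a double bond. Going round the atoms C4, C1, O8, C3, C5, C9, the new bond closes the sequence, and at the saddle point these reacting atoms form a ring of six atoms. No hydrogen changes its atom, and the ester group stays intact.

New in the product: an aldehyde at C1, with O8 as its carbonyl oxygen, and an allene running C9, C5, C3, with C5 in the middle. C9 now bears the ester group and the methylene C4, which links it to the aldehyde carbon, and C3 is a terminal methylene.

Both barriers are electronic energies in the gas phase, counted from the reactant at its lowest located minimum, on geometries from B3LYP-D3(BJ)/def2-SVP. From B3LYP-D3(BJ)/def2-SVP to ωB97M-V/def2-TZVP this step's barrier goes from 25.5 kcal/mol to 29.3 kcal/mol: by +3.8 kcal/mol. Of its class 112 steps are computed alike: for them that move has a median of +4.7 kcal/mol, and eight of ten lie between +4.0 kcal/mol and +6.5 kcal/mol: this step lies under the lower end of that span. The barrier at B3LYP-D3(BJ)/def2-SVP with the class's median added came within 1.8 kcal/mol of the barrier at ωB97M-V/def2-TZVP in eight of ten or more of these steps: allow for as much on a next step of the class. This step's own sum, 30.2 kcal/mol, misses its barrier at ωB97M-V/def2-TZVP by 0.9 kcal/mol: within the allowance.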